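Two paths leave the same starting structure, `CO[C:5](=O)[C@@:2]1(C)[CH:3]=[CH:1][C:9](Br)=[CH:8]1`, and they differ in where the ester group goes.

The molecule is a five-membered ring with two double bonds. C2 is the ring carbon with four carbon neighbours: it carries the methyl group and the ester group, whose carbon is C5. C3-C1 and C9-C8 are drawn double, and the bromine sits on C9. C2 has two ring neighbours, C3 and C8, and each of them can take up the ester group. C8 is bonded to C9, the carbon with the bromine. C3 is bonded to C1, which carries a hydrogen.

The shift to the remote carbon is drawn as `CO[C:5](=O)[C@@:2]1(C)[CH:3]=[CH:1][C:9](Br)=[CH:8]1>>CO[C:5](=O)[C@@H:3]1[C:2](C)=[CH:8][C:9](Br)=[CH:1]1`. C5-C2 breaks and C5-C3 forms. C2-C8 rises to a double bond, C1-C9 rises to a double bond, and C3-C1 and C9-C8 drop to single bonds.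

The shift towards the group is drawn as `CO[C:5](=O)[C@@:2]1(C)[CH:3]=[CH:1][C:9](Br)=[CH:8]1>>CO[C:5](=O)[C@H:8]1[C:2](C)=[CH:3][CH:1]=[C:9]1Br`. C5-C2 breaks here as well, and C5-C8 forms. C2-C3 rises to a double bond, C1-C9 rises to a double bond, and C8-C9 and C1-C3 drop to single bonds. Each product keeps its ring of five carbons, with the ester group now on a ring carbon that carries a hydrogen.

Three things stay open. How far has the new bond come at each transition state? How high is each barrier? What can be set side by side at the two saddle points?

Start with the new bonds. The bond orders are of Wiberg's kind, in the IAO basis and the charges are IAO charges, at B3LYP-D3(BJ)/def2-SVP. Take the bond to C3: C5-C3 has covered 44% of the way to its product bond order at the transition state of the shift to the remote carbon path. The rival bond to C8 comes next: C5-C8 has covered 46% of the way to its product bond order at the transition state of the shift towards the group path.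

Now the height of the two barriers. Energies are given in electronic energy at ωB97M-V/def2-TZVP//B3LYP-D3(BJ)/def2-SVP in the gas phase and a barrier is counted from the reactant at its lowest located minimum, unless something else is named. For the two shifts, the barrier in electronic energy above the reactant at its lowest located minimum at ωB97M-V/def2-TZVP//B3LYP-D3(BJ)/def2-SVP in the gas phase on the shift to the remote carbon path, 30.9 kcal/mol, and that on the shift towards the group path, 30.8 kcal/mol, are about the same. Between the two saddle points, the barrier in electronic energy above the reactant at its lowest located minimum at ωB97M-V/def2-TZVP//B3LYP-D3(BJ)/def2-SVP in the gas phase of the shift towards the group path and that of the shift to the remote carbon path lie 0.1 kcal/mol apart, which counts as about the same. The shift towards the group path and the shift to the remote carbon path lie too close to name a winner.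

Which features of the two saddle points can be compared? The transition state is central in both paths, and the two paths are about the same in the share of its change in bond order that C5-C2 has made, the charge on C5 and the charge on C2, all at the transition state. The receiving carbon is a different atom in each path, and the saddle points have C3 with a charge of -0.14 e at the transition state of the shift to the remote carbon path and C8 with a charge of -0.16 e at the transition state of the shift towards the group path.

Each path ends in its own product, with the double bonds of the ring in their new places. The reaction energy in electronic energy between the reactant and the product, each at its lowest located minimum at ωB97M-V/def2-TZVP//B3LYP-D3(BJ)/def2-SVP in the gas phase on the shift to the remote carbon path, -3.3 kcal/mol, and that on the shift towards the group path, -3.0 kcal/mol, are about the same.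

One other pair of barriers remains: the barrier in electronic energy above the reactant at its lowest located minimum at B3LYP-D3(BJ)/def2-SVP in the gas phase on the shift to the remote carbon path, 28.2 kcal/mol, and that on the shift towards the group path, 28.1 kcal/mol, are about the same.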